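`Br[c:2]1o[cH:1][cH:9][cH:5]1.COC(=O)OC[CH:3]=[O:4]`

Two new bonds, C1-C3 and C2-O4, have to be made in `Br[c:2]1o[cH:1][cH:9][cH:5]1.COC(=O)OC[CH:3]=[O:4]>>COC(=O)OC[C@@H:3]1[C@H:1]2O[C@:2](Br)([CH:5]=[CH:9]2)[O:4]1`, and no bond has to be broken outright. The remaining changes can be read off the drawing. C3-O4 drops to a single bond, C1-C9 and C5-C2 each drop to a single bond, and C9-C5 rises to a double bond. C1 and C2 are the two ring carbons on either side of the ring oxygen of `Br[c:2]1[cH:5][cH:9][cH:1]o1`, and C2 carries the bromine atom. C3 and O4 are the carbonyl carbon and oxygen of `COC(=O)OC[CH:3]=[O:4]`, and C3 carries the methylene group that leads to the carbonate group. In `COC(=O)OC[C@H:3]1[O:4][C@@:2]2(Br)[CH:5]=[CH:9][C@@H:1]1O2`, C1 and C2 are joined through three bridges: the old ring oxygen, the pair C9 and C5, and the pair C3 and O4. As drawn, from left to right, this step is a hetero-Diels-Alder reaction of a diene with a heterodienophile.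

At the saddle point the reacting atoms form a ring of six atoms, and the transition state is endo. The saddle point and the minima on both sides were optimised at B3LYP-D3(BJ)/def2-SVP in the gas phase, and every other level in this discussion is a single point on those geometries. What barrier belongs to this saddle point at the level of the optimisation? What number stands at each of the other levels, and how far does each lie from the first? Unless something else is named, barriers are counted from the separated molecules and given in electronic energy, in the gas phase, at B3LYP-D3(BJ)/def2-SVP. For the saddle point the calculation finds a barrier of 19.1 kcal/mol at B3LYP-D3(BJ)/def2-SVP in the gas phase, in electronic energy, above the separated molecules.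

Take next the two single points that leave the dispersion term out. The first of them assigns this saddle point a barrier of 24.8 kcal/mol at B3LYP/6-31G(d)//B3LYP-D3(BJ)/def2-SVP in the gas phase, in electronic energy, above the separated molecules. The second, on another basis set, returns a barrier of 26.6 kcal/mol at B3LYP/def2-SVP//B3LYP-D3(BJ)/def2-SVP in the gas phase, in electronic energy, above the separated molecules. With the dispersion term kept and the basis set changed, the computed value is a barrier of 22.4 kcal/mol at B3LYP-D3(BJ)/def2-TZVP//B3LYP-D3(BJ)/def2-SVP in the gas phase, in electronic energy, above the separated molecules. Two further functionals remain, both on the basis set of the optimisation. One of them yields a barrier of 16.0 kcal/mol at PBE0-D3(BJ)/def2-SVP//B3LYP-D3(BJ)/def2-SVP in the gas phase, in electronic energy, above the separated molecules. The other arrives at a barrier of 21.1 kcal/mol at ωB97X-D/def2-SVP//B3LYP-D3(BJ)/def2-SVP in the gas phase, in electronic energy, above the separated molecules.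

Now the reaction energy, with the product set against the two reactants, level by level in the same order. The starting value is a 1.3 kcal/mol reaction energy at B3LYP-D3(BJ)/def2-SVP in the gas phase, in electronic energy, between the separate, relaxed molecules of the two sides. The two single points that leave the dispersion term out give a 5.9 kcal/mol reaction energy at B3LYP/6-31G(d)//B3LYP-D3(BJ)/def2-SVP in the gas phase, in electronic energy, between the separate, relaxed molecules of the two sides and an 8.9 kcal/mol reaction energy at B3LYP/def2-SVP//B3LYP-D3(BJ)/def2-SVP in the gas phase, in electronic energy, between the separate, relaxed molecules of the two sides. With the dispersion term kept and the basis set changed, the figure is a 5.8 kcal/mol reaction energy at B3LYP-D3(BJ)/def2-TZVP//B3LYP-D3(BJ)/def2-SVP in the gas phase, in electronic energy, between the separate, relaxed molecules of the two sides. The two further functionals supply a -5.8 kcal/mol reaction energy at PBE0-D3(BJ)/def2-SVP//B3LYP-D3(BJ)/def2-SVP in the gas phase, in electronic energy, between the separate, relaxed molecules of the two sides and a -2.2 kcal/mol reaction energy at ωB97X-D/def2-SVP//B3LYP-D3(BJ)/def2-SVP in the gas phase, in electronic energy, between the separate, relaxed molecules of the two sides.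

How far, then, and in which direction, does each barrier lie from the one at the level of the optimisation? For the first single point, going from B3LYP-D3(BJ)/def2-SVP to B3LYP/6-31G(d)//B3LYP-D3(BJ)/def2-SVP, in electronic energy in the gas phase, raises the barrier, counted from the separated molecules, by 5.7 kcal/mol. The second single point is the level of the optimisation stripped of its dispersion term. For that pair, at B3LYP-D3(BJ)/def2-SVP, in electronic energy, the D3(BJ) dispersion term lowers the barrier, counted from the separated molecules, by 7.5 kcal/mol. On the side of the basis set, going from B3LYP-D3(BJ)/def2-SVP to B3LYP-D3(BJ)/def2-TZVP//B3LYP-D3(BJ)/def2-SVP, in electronic energy in the gas phase, raises the barrier, counted from the separated molecules, by 3.3 kcal/mol. For the first of the two further functionals, going from B3LYP-D3(BJ)/def2-SVP to PBE0-D3(BJ)/def2-SVP//B3LYP-D3(BJ)/def2-SVP, in electronic energy in the gas phase, lowers the barrier, counted from the separated molecules, by 3.1 kcal/mol. For the other, going from B3LYP-D3(BJ)/def2-SVP to ωB97X-D/def2-SVP//B3LYP-D3(BJ)/def2-SVP, in electronic energy in the gas phase, raises the barrier, counted from the separated molecules, by 2.0 kcal/mol. Outside that comparison, ωB97M-V/def2-TZVP, which benchmarks usually find more accurate, gives this step a barrier of 21.2 kcal/mol and a reaction energy of -3.1 kcal/mol on the same geometries. In electronic energy the step is therefore downhill, not uphill.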